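We have on the board an open chain: a primary amide whose carbonyl carbon is bonded to an alkene carbon bearing an amino group, and the other alkene carbon carries two further amino groups. In the product the amide nitrogen sits on that far carbon and a ketene is left.

`N[C:5]([C:1](=[O:6])[NH2:4])=[C:2](N)N>>N[C:5](=[C:1]=[O:6])[C:2](N)(N)[NH2:4]`

Of the labelled bonds, C2-N4 forms and C1-N4 breaks, both in the same step.

Reactant end of the path, transition state, product end: in that order, the Wiberg orders (IAO basis, at B3LYP-D3(BJ)/def2-SVP) of the bonds that change: C2-N4 0.01, 0.63, 0.99; C1-N4 1.08, 0.67, 0.03; C5-C2 1.45, 0.97, 0.91; C1-C5 1.10, 1.45, 1.65; C1-O6 1.67, 1.70, 2.02.

Both of these bonds end at the amide nitrogen N4, and in the calculation among the bonds that form or break the one furthest along at the transition state is C2-N4, which forms, at 64% of its change in bond order; the one least far along is C1-N4, which breaks, at 39%.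

The synchronicity at the transition state is 0.76: it is counted only over the bonds that form or break (C2-N4 and C1-N4), not over those that only change their order, and 1 would mean that all of them have gone through the same share of their change in bond order.

In the mode that belongs to the single imaginary frequency of 254i cm-1 at the transition state, C2-N4 has the largest share of the stretching of the two forming and breaking bonds: 70%.

Atom by atom, the IAO charge, at B3LYP-D3(BJ)/def2-SVP, in e at the reactant end of the path, the transition state, the product end: C2 0.26, 0.34, 0.34; C5 -0.13, -0.17, -0.13; C1 0.40, 0.33, 0.38; N4 -0.53, -0.42, -0.56; O6 -0.51, -0.49, -0.29.

We stay with N4, the nitrogen of the amino group that is bonded to the carbonyl carbon C1 on the left of the arrow and to C2, beside two other amino groups, on the right. For this atom we read that of the three places it is at the transition state that N4 is most positive: by 0.11 e against the reactant end of the path, by 0.14 e against the product end.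

The Wiberg orders of an atom's own changing bonds, summed at the reactant end of the path, then at the transition state, then at the product end: N4 (C2-N4 and C1-N4): 1.09, 1.30, 1.02, with its highest value at the transition state.

Of every 100 labelled nitrogen and oxygen atoms, in the steps computed for this set as this one was, that have two or more changing bonds and are more positive at the transition state than at either end of the path, the sum of these bonds' orders is highest at the transition state, by 0.10 or more against both ends, in 97, neither highest nor lowest by that much in 2, and lowest in 1; N4 is one of the 97 with the highest sum at the transition state.

For the passage of the amino group at N4 from the carbonyl carbon to the diamino carbon, the computed path has a barrier in electronic energy above the minimum at the reactant end of the path at ωB97M-V/def2-TZVP//B3LYP-D3(BJ)/def2-SVP in the gas phase that comes to 50.2 kcal/mol.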